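Look at the reactant `N[C:4](C[CH2:1]CO)=[O:7]` and read off what sits where. C4 is the carbonyl carbon of a primary amide: it carries the amino group, the double bond to O7 and a methylene group. That methylene group links C4 to C1. C1 is itself a methylene carbon, it bears H1, and its other neighbour is the carbon that holds the hydroxyl group. Now the product, `N[C@:4]1([OH:7])C[C@H:1]1CO`. What has to happen? C1-H1 breaks, O7-H1 forms, and C4-C1 forms, so a ring of three carbons closes, with the amino group and the new hydroxyl group on the same ring carbon. C4-O7 drops to a single bond. The reacting atoms C1, H1, O7 and C4 make up a ring of four atoms at the transition state.

What would you guess from the drawings alone? A forecaster who saw only the structures expected the product to lie well above the relaxed amide. It reasoned that the transition state should therefore come late and look like the ring product. The forecaster pictured H1 reaching toward O7 with the bond to C1 stretching first, and it expected the bond to oxygen to complete closer to the product side. It expected one continuous stage, since it thought that no intermediate-like resting place was plausible. The forecaster argued that the amino group on C4 would hinder the ring closure and that no group would speed the step, so it expected a very high barrier.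

Before we walk the path, two conventions. On the energies: barriers are counted from the minimum at the reactant end of the path; unless something else is named they are given in electronic energy, in the gas phase, at B3LYP-D3(BJ)/def2-SVP. On the bonds: by bond order is meant the Wiberg bond order in the IAO basis.

Where is H1 when the energy reaches its top, and how close are the two carbons there? The calculation finds that at 35% of the stretch of the path in which the bonds change the electronic energy at B3LYP-D3(BJ)/def2-SVP in the gas phase is 79.4 kcal/mol above the minimum at the reactant end of the path, with C4-C1 at 2.21 Å (bond order 0.26), O7-H1 at 1.00 Å (0.72), C1-H1 at 2.17 Å (0.10). This is the saddle point itself, and the climb to it comes out as a barrier of 79.4 kcal/mol in electronic energy above the minimum at the reactant end of the path at B3LYP-D3(BJ)/def2-SVP in the gas phase. A second energy on the same geometry gives a barrier of 79.1 kcal/mol in electronic energy above the minimum at the reactant end of the path at ωB97M-V/def2-TZVP//B3LYP-D3(BJ)/def2-SVP in the gas phase. On the height, the blind forecast of 72.0 kcal/mol for the barrier in electronic energy above the minimum at the reactant end of the path at B3LYP-D3(BJ)/def2-SVP in the gas phase came out 7.4 kcal/mol too low.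

Do the bonds change as a group or in sequence? For the ring closure the calculation finds that along the path C1-H1 changes before C4-C1. For the two bonds to H1, the blind forecast that C1-H1 would change before O7-H1 along the path does not hold: along the path C1-H1 and O7-H1 change together.

How should you place this transition state? On that question, the forecast that the transition state would be late holds: judged by how far the bond changes have come, the transition state is late.

Now go on past the top and keep your eye on the two carbons. H1 is with O7; what remains to watch is the distance across the three-membered ring. Near the product end the calculation finds that at 99% of the stretch of the path in which the bonds change the electronic energy at B3LYP-D3(BJ)/def2-SVP in the gas phase is 63.3 kcal/mol above the minimum at the reactant end of the path, with C4-C1 at 1.75 Å (bond order 0.78), O7-H1 at 0.96 Å (0.85), C1-H1 at 2.58 Å (0.00).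

Is there any resting place between the two ends? On the form of the path, the blind forecast that the path would run in one stage holds: the path runs in one stage.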